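The groups on the reacting atoms can be read straight off the drawing: `O=[S@@:5](c1ccc(OC(F)(F)F)cc1)[O:9][CH2:7][CH:1]=[CH2:2]>>O=[S:5](c1ccc(OC(F)(F)F)cc1)([CH2:2][CH:1]=[CH2:7])=[O:9]`. As drawn, from left to right, this step is a [2,3] rearrangement of an allyl sulfinate to an allyl sulfone. In the reactant, S5 carries three groups: an oxygen drawn with a double bond, an aryl ring, and O9 on a single bond. The aryl ring is joined to S5 through a ring carbon and has a trifluoromethoxy group at the position para to S5. The drawing marks S5 as a stereocentre. O9 links S5 to the allyl chain. That chain begins at C7, a methylene carbon bonded to O9; next comes C1, a carbon with one hydrogen; and it ends in C2, a terminal methylene carbon joined to C1 by a double bond. Along the chain, C2 is four bonds away from S5. The C7-O9 bond breaks and the C2-S5 bond forms. C1-C7 rises to a double bond, C2-C1 drops to a single bond, and O9-S5 rises to a double bond. At the saddle point the reacting atoms form a ring of five atoms. The new sulfur-carbon bond makes the product a sulfone: S5 now bears two oxygens drawn with double bonds, the aryl ring and C2, and it carries no stereocentre mark. C2 is now the methylene carbon on sulfur, and C7 is the terminal methylene carbon of the new double bond. Counted from the reactant at its lowest located minimum: electronic energies, gas phase, geometries from B3LYP-D3(BJ)/def2-SVP throughout. 36.6 kcal/mol at B3LYP/def2-SVP, 34.4 kcal/mol at B3LYP-D3(BJ)/def2-SVP: this step's barrier moves by -2.2 kcal/mol between the two. In its class the 98 steps computed alike have a median move of -1.2 kcal/mol; between -2.2 kcal/mol and +0.3 kcal/mol fall eight of ten moves: this step lies at the lower edge of that span. The class's median move, -1.2 kcal/mol, is smaller than the allowance, so it is the allowance that counts; for a next step computed alike expect the barrier at B3LYP-D3(BJ)/def2-SVP within 1.5 kcal/mol of its barrier at B3LYP/def2-SVP plus the class's median: among the steps counted the allowance covered eight of ten or more. This step's own barriers, 36.6 kcal/mol at B3LYP/def2-SVP and 34.4 kcal/mol at B3LYP-D3(BJ)/def2-SVP, differ by 2.2 kcal/mol; the sum with the median, 35.4 kcal/mol, is 1.0 kcal/mol off, within the allowance. The 98 steps counted include this step.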